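Take the bonds that have to be made and broken in `C[Si](C)(C)[C:4]1=[CH:1][CH2:3]O[CH2:6]1>>C[Si](C)(C)[c:4]1[cH:1][cH:3]o[cH:6]1.[H][H]`: H3-H6 has to form, while H3-C3 and C6-H6 have to break. That is one bond made and two broken, and you can work out all three from the hydrogen counts in the drawing. Where do those two hydrogens start? H3 is on C3 and H6 is on C6. Now look at the ring of the reactant, `C[Si](C)(C)[C:4]1=[CH:1][CH2:3]O[CH2:6]1`. It has five atoms: C4, C1, C3, the oxygen and C6. C3 and C6 are the two carbons bonded to that oxygen, and each carries two hydrogens as drawn. Each gives up one of them, and the two that leave end up bonded to each other as one molecule, `[H][H]`.

What happens to the carbon skeleton? In the reactant, the one ring double bond joins C1 and C4. In the product, `C[Si](C)(C)[c:4]1[cH:1][cH:3]o[cH:6]1`, the same five ring atoms are there, now drawn as a furan ring. C3-C1 rises to a double bond, C4-C6 rises to a double bond, and C1-C4 drops to a single bond. Count the hydrogens on the ring as drawn: C1, C3 and C6 each end with one.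

Which atoms stay out of all this? The oxygen keeps its two ring bonds, and the trimethylsilyl group stays on C4 from start to finish. Does that group take part in any bond on your list? It does not. All six bond changes lie in the ring and in the departing pair of hydrogens, and they belong to the same step. How high is the barrier for that step?

Each number in a solvent rests on single points at the gas-phase geometries, in electronic energy at B3LYP-D3(BJ)/def2-SVP, and is set against the gas phase; the barrier is counted from the minimum at the reactant end of the path; up to 0.5 kcal/mol counts as about the same. The calculation gives a barrier of 50.2 kcal/mol in the gas phase. With the conductor-like model, acetonitrile raises the barrier by 0.2 kcal/mol; toluene raises it by 0.1 kcal/mol: both count as about the same as in the gas phase. With SMD, acetonitrile raises the barrier by 0.2 kcal/mol; toluene raises it by 0.3 kcal/mol: both count as about the same as in the gas phase. Which of the two continuum models is used, the conductor-like one or SMD, moves the barrier by no more than 0.5 kcal/mol for either solvent. Charges are IAO charges. The named atoms are the carbons C1, C3, C4 and C6 and the hydrogens H6 and H3, and the bonds that change at them are H3-H6, H3-C3, C6-H6, C3-C1, C4-C6 and C1-C4. At the transition state the named atoms bear 0.23 e less charge, signs aside, than at the reactant end of the path. Of every 100 steps computed alike whose named atoms bear over 0.10 e less charge, signs aside, at the transition state, acetonitrile in the conductor-like model lowers the barrier in 31, leaves it about the same in 36 and raises it in 33: this step is one of the 36 with about the same barrier; in SMD acetonitrile leaves this step's barrier about the same.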